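What did the forecaster have in hand, and what was missing? It had the drawn structures, the list of bonds that change, and the question asked. It had no energy, no length and no bond order from any calculation. The reaction as drawn is `[CH:6]#[N+:4][O-:7].C[C:3]1=[CH:9]CCCC1=O>>C[C@:3]12C(=O)CCC[C@H:9]1[O:7][N:4]=[CH:6]2`. To fix the names, partner A is `[CH:6]#[N+:4][O-:7]`, which bears N4, C6 and O7, and partner B is `C[C:3]1=[CH:9]CCCC1=O`, which bears C3 and C9. Read off the drawing, C6-C3 forms and O7-C9 forms, so a new ring closes onto the ring of partner B. C3 carries a methyl group and sits next to the carbonyl carbon. C9 carries a hydrogen. In the product C3 has four carbon neighbours.

From there the reasoning went on without numbers. The forecaster mistook the carbon end of the three-atom unit for its more nucleophilic end, which in a nitrile oxide is the oxygen, and so reasoned that the carbon-carbon contact would be the tighter of the two. It thought that the methyl group and the ring fusion should keep that distance somewhat stretched all the same. By the same mistake, the forecaster judged the oxygen end to be the weaker nucleophile, and it expected the oxygen-carbon distance to be longer still. On the barrier, the forecaster argued that a small reagent of this kind adding to an activated alkene should meet a moderate climb. It expected three things to push the figure up: the loss of free motion, the bending of a carbon that becomes quaternary, and an orientation that it wrongly thought ran against the polarisation of the enone, when in fact the nucleophilic oxygen meets the electrophilic β carbon, C9. The forecaster concluded that long forming bonds and partly bent ring carbons would give an early transition state.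

What has to be known first? The geometry of the saddle point, where the reacting atoms form a ring of five atoms. On the course of the path, the path has a single stage. The optimised saddle point shows C6-C3 measuring 2.19 Å at the transition state. On that distance, the forecast of 2.25 Å for C6-C3 was 0.06 Å too long, which counts as a hit. For reference, the same contact ends as C6-C3 measuring 1.52 Å at the product end of the path. The other contact comes next. The calculation finds O7-C9 measuring 2.29 Å at the transition state. The forecast of 2.45 Å for O7-C9 was 0.16 Å too long. That contact ends as O7-C9 measuring 1.46 Å at the product end of the path.

Lengths alone do not say how much bonding there is. For that a definition is needed: charges are IAO charges and bond orders are Wiberg bond orders in the IAO basis, at B3LYP-D3(BJ)/def2-SVP. With it, the bond order of C6-C3 at the transition state, 0.29, and that of O7-C9, 0.24, are about the same. Set against the product values, C6-C3 has covered 30% of the way to its product bond order at the transition state, and O7-C9 has covered 27% of the way to its product bond order. The bonds already present can be asked about too: the saddle point has a C6-N4 bond order of 2.15, a C3-C9 bond order of 1.51 and an N4-O7 bond order of 1.40. Where does that place the saddle point along the way? On average the two forming bonds stand at 28% of their change in bond order. As to its position, the blind forecast that the transition state would be early holds: the transition state is early.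

Does charge move between the two molecules? In the calculation, partner A has taken up 0.04 e of charge at the transition state.

Now the energies, and with them a convention: energies are given in free energy (low modes after Grimme, 1 atm) at ωB97X-D/def2-TZVP//B3LYP-D3(BJ)/def2-SVP in the gas phase, unless something else is named, and a barrier is counted from the complex of the two partners. What does it cost to bend each molecule into its shape at the saddle point? Here the electronic distortion energy of partner A at B3LYP-D3(BJ)/def2-SVP in the gas phase, 20.9 kcal/mol, is larger than that of partner B, 5.6 kcal/mol. Against this cost stands an electronic interaction energy of -16.9 kcal/mol between the two distorted partners at the transition state at B3LYP-D3(BJ)/def2-SVP in the gas phase. Counted from the free molecules, these belong to a 9.5 kcal/mol barrier in electronic energy above the separated molecules at B3LYP-D3(BJ)/def2-SVP in the gas phase. How does the product end compare with the start? The computed path has a reaction energy of -28.1 kcal/mol in free energy (low modes after Grimme, 1 atm) between the minima at the two ends of the path at ωB97X-D/def2-TZVP//B3LYP-D3(BJ)/def2-SVP in the gas phase. The last question is the height that was asked for. The climb comes out as a 22.8 kcal/mol barrier in free energy (low modes after Grimme, 1 atm) above the complex of the two partners at ωB97X-D/def2-TZVP//B3LYP-D3(BJ)/def2-SVP in the gas phase. Set beside that number, the blind forecast of 24.0 kcal/mol for the barrier in free energy (low modes after Grimme, 1 atm) above the complex of the two partners at ωB97X-D/def2-TZVP//B3LYP-D3(BJ)/def2-SVP in the gas phase was 1.2 kcal/mol too high, which counts as a hit.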